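What happens, bond by bond, in the step `CC(=O)[C:4]#[N+:1][S-:5].CO[C@H](C)[CH:7]=[O:2]>>CO[C@H](C)[C@@H:7]1[C:4](C(C)=O)=[N:1][S:5][O:2]1`, and how high is its barrier?

Two bonds have to form, C4-C7 and S5-O2, and two drawn multiple bonds change: C7-O2 drops to a single bond, and C4-N1 goes from the triple bond on the left to the double bond on the right. As drawn, from left to right, this step is a 1,3-dipolar cycloaddition of a nitrile sulfide to a carbonyl group. This way round is one of two ways in which these two partners could add; calculation alone does not settle which way such partners take in an experiment. Partner A is `CC(=O)[C:4]#[N+:1][S-:5]`, which bears N1, C4 and S5, and partner B is `CO[C@H](C)[CH:7]=[O:2]`, which bears O2 and C7.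

In partner A, C4 carries an acetyl group, N1 carries a formal positive charge and S5 a formal negative charge. In partner B, C7 carries a hydrogen and a carbon that bears a methoxy group and a methyl group. The new bonds join C4 to C7 and S5 to O2, while N1 already links C4 to S5 and O2 already sits on C7, so a ring closes. The product has a five-membered ring, and its structure carries no formal charges.

How long are the new bonds at the saddle point? The optimised saddle point, with a single imaginary frequency of 423i cm-1, has 1.94 Å for C4-C7 and 2.46 Å for S5-O2 at the transition state. The product end of the path has a C4-C7 distance of 1.53 Å at the product end of the path and an S5-O2 distance of 1.73 Å. Bond orders are Wiberg bond orders in the IAO basis and charges are IAO charges, at B3LYP-D3(BJ)/def2-SVP. How far has each new bond come? On that scale, C4-C7 has covered 47% of the way to its product bond order at the transition state, and S5-O2 has covered 32% of the way to its product bond order. The two forming bonds have made 40% of their change in bond order on average, and this is an early transition state. The two multiple bonds stand at a bond order of 2.00 for C4-N1 at the transition state and a bond order of 1.52 for C7-O2. Along the path the bonds change in one stage.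

Which way does charge pass between the partners? Partner A has given up 0.19 e of charge at the transition state, and partner B has taken up 0.19 e of charge at the transition state. Which frontier orbitals stand closest across the pair? The gap from the HOMO of partner B to the LUMO of partner A at B3LYP-D3(BJ)/def2-SVP, 4.4 eV, is smaller than the gap from the HOMO of partner A to the LUMO of partner B at B3LYP-D3(BJ)/def2-SVP, 5.6 eV.

Next, the energies. The level is ωB97M-V/def2-TZVP//B3LYP-D3(BJ)/def2-SVP in the gas phase, the energies are given in electronic energy and a barrier is counted from the separated molecules, unless something else is named. How high is the barrier? The calculation gives an 11.7 kcal/mol barrier in electronic energy above the separated molecules at ωB97M-V/def2-TZVP//B3LYP-D3(BJ)/def2-SVP in the gas phase. What does it cost to bend each partner into shape? The electronic distortion energy of partner B at B3LYP-D3(BJ)/def2-SVP in the gas phase, 12.1 kcal/mol, is smaller than that of partner A, 20.8 kcal/mol. Set against that cost is an electronic interaction energy of -24.9 kcal/mol between the two distorted partners at the transition state at B3LYP-D3(BJ)/def2-SVP in the gas phase. Where does the step end? It ends with a -34.0 kcal/mol reaction energy in electronic energy between the separate, relaxed molecules of the two sides at ωB97M-V/def2-TZVP//B3LYP-D3(BJ)/def2-SVP in the gas phase.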